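The bonds that have to be made, and those that have to give up bond order, carry the labels of `C[CH:6]=[C:3]=O.FC(F)(F)C=[C:2]=[O:9]>>C[C@@H:6]1[C:3](=O)[O:9]/[C:2]1=C\C(F)(F)F`. The step drawn here, read from left to right, is a [2+2] cycloaddition of two ketenes to a 4-alkylidene beta-lactone (the diketene type).

Two molecules enter the step. The first is methylketene, `C[CH:6]=[C:3]=O`. Its central carbon is C3, joined by a double bond to C6 and by a second double bond to an unlabelled oxygen. C6 is the substituted end of this ketene and bears one hydrogen and a methyl group. The second molecule is `FC(F)(F)C=[C:2]=[O:9]`, a ketene with a trifluoromethyl group. Its central carbon is C2, joined by a double bond to O9 and by a second double bond to an unlabelled carbon. That unlabelled carbon bears one hydrogen and the trifluoromethyl group.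

Two new bonds link the two molecules. C6-C2 forms between the substituted end of methylketene and the central carbon of its partner. C3-O9 forms between the central carbon of methylketene and the oxygen of its partner. Each ketene also gives up one double bond. C6-C3 drops to a single bond, and C2-O9 drops to a single bond. Both atom pairs stay joined, and the list of changes contains no bond that breaks outright. The double bond from C3 to its unlabelled oxygen appears in both reactant and product, as does the double bond from C2 to its unlabelled carbon.

The product is `C[C@@H:6]1[C:3](=O)[O:9]/[C:2]1=C\C(F)(F)F`. As drawn, this molecule contains a four-membered ring. Going round it, the atoms are C6, C3, O9 and C2, and C2 is bonded back to C6. C3 and O9 make up the ester link of the lactone, with the unlabelled oxygen on C3 as its carbonyl oxygen. C6 is now a stereocentre, bearing its hydrogen and its methyl group between C3 and C2. C2 bears the alkylidene group outside the ring, and the trifluoromethyl group stands on the carbon next to C2. Among the reacting atoms, C6 alone carries the methyl group, and O9 carries no substituent of its own.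

A bond's progress is the share made of its change in Wiberg bond order from end to end of the path; the energies, electronic, in the gas phase, at B3LYP-D3(BJ)/def2-SVP, count from the complex of the two partners. 17.6 kcal/mol is the barrier, -25.7 kcal/mol the reaction energy. At the saddle point C6-C2 measures 1.70 Å (bond order 0.66) and C3-O9 measures 2.40 Å (bond order 0.13). The 251 steps of its class, computed alike, have a median of 33% for how far the two forming bonds have come at the saddle point, and eight of ten lie between 26% and 44%; here it is 40% on the mean: this step lies inside that span. Of these steps the half with a reaction energy of -30.8 kcal/mol or under has its saddle points at a median of 28%, the other half at 39%: in this class the bonds have come less far at the saddle points of the more downhill steps; this step is of the less downhill half. Three classes, computed alike and ordered by their median reaction energies, each with that median and, behind it, the median of how far the bonds have come at its saddle points: a Diels-Alder reaction with an alkyne as the dienophile, 78 steps: -54.9 kcal/mol, 29%; this step's class, 251 steps: -30.8 kcal/mol, 33%; an ester pyrolysis (syn elimination of an acid from a carboxylic or carbonic ester), 54 steps: +9.6 kcal/mol, 53%. Over the steps of this step's class the bond in C6-C2's place is the further along at the saddle point in 97 of every 100, the one in C3-O9's place in 0; in 3 the two are level or no call can be made; in this step C6-C2 is the further along. A next step of this step's class has 11 points to allow for around the class's median: eight of ten or more of its steps keep within that; less far the more downhill that next step is.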